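The bonds to be made and broken can be read from `CCO/[CH:2]=[CH:7]\[CH2:4][N:1]=[N+:9]=[N-:6]>>CCO[C@@H:2]([CH:7]=[CH2:4])[N:6]=[N+:9]=[N-:1]`: N6-C2 forms and N1-C4 breaks. The step drawn here, read from left to right, is a [3,3]-sigmatropic shift of an allylic azide (Winstein rearrangement). The reactant `CCO/[CH:2]=[CH:7]\[CH2:4][N:1]=[N+:9]=[N-:6]` is an open chain. Along its labelled atoms, C2 is joined by a double bond to C7, C7 by a single bond to C4, and C4 by a single bond to N1, which opens the azide unit of three nitrogens, N1, N9 and N6. C2 carries the ethoxy group through its oxygen, and also one hydrogen. C7 carries one hydrogen, and C4 is a methylene carbon with two hydrogens. Within the azide unit as drawn, N9 bears the formal positive charge, the outer nitrogen N6 bears the formal negative charge, and N1 is formally neutral.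

The product `[CH2:4]=[CH:7][C@@H:2]([N:6]=[N+:9]=[N-:1])OCC` holds the same atoms, connected differently. N6 now stands on C2, and N1 has become the outer nitrogen, bonded to no carbon. N9 keeps the formal positive charge, the formal negative charge stands on N1, and N6 is formally neutral. The two ends of the azide unit have thus exchanged their roles. N1-N9 and N9-N6 are drawn as double bonds on both sides of the reaction. In the carbon chain, C4-C7 rises to a double bond and C7-C2 drops to a single bond. C4 ends up as the terminal methylene of a vinyl group, and that vinyl group hangs on C2 through C7.

C2 is the reacting carbon that changes most visibly in the drawing. In the product it bears four different groups: the ethoxy group, a hydrogen, the azide unit through N6 and the vinyl group through C7. It is drawn there with a defined configuration. Of the two carbons at the ends of the allyl unit, then, C2, which receives the nitrogen, bears the ethoxy group, while C4, which gives up its nitrogen, bears two hydrogens. C7, in the middle, bears a hydrogen. The ethyl part of the ethoxy group is drawn alike on both sides.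

Energies are electronic, at B3LYP-D3(BJ)/def2-SVP in the gas phase, counted from the minimum at the reactant end of the path; how far a bond has come means the share made of its change in Wiberg bond order between the path's two ends. 21.7 kcal/mol up to the saddle point, +1.8 kcal/mol from end to end of the path. At the saddle point N6-C2 measures 2.27 Å (bond order 0.24) and N1-C4 measures 2.25 Å (bond order 0.28). On the mean the two forming and breaking bonds have come 48% of their way at the saddle point; the 72 steps of its class computed alike show a median of 52%, eight of ten between 49% and 54%: this step lies at the lower edge of that span, within a point of its end. Halved at the median of their reaction energies, +3.5 kcal/mol, these steps show a median of 50% at the saddle points of the less uphill half and of 54% in the other half: in this class the bonds have come less far at the saddle points of the less uphill steps; this step is of the less uphill half. Three classes, computed alike and ordered by their median reaction energies, each with that median and, behind it, the median of how far the bonds have come at its saddle points: a 1,3-dipolar cycloaddition of an azide to an alkyne, 204 steps: -66.6 kcal/mol, 22%; a 1,4-shift of a hydrogen from the syn alkyl group of a carbonyl oxide to its end oxygen, 54 steps: -17.3 kcal/mol, 44%; this step's class, 72 steps: +3.5 kcal/mol, 52%. In 0 of every 100 steps of this step's class the bond that stands in N6-C2's place is further along at the saddle point than the one in N1-C4's, in 90 the other way round; in 10 the two are level or no call can be made; in this step N1-C4 is the further along. Within 3 points of the median of this step's class: there lie eight of ten or more of its steps, and so much a next step of the class has to allow for; less far the less uphill that next step is.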